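`Fc1ccc([N:8]=[N+:1]=[N-:9])cc1.OC[C:5]#[CH:6]>>OC[c:5]1[n:9][n:1][n:8](-c2ccc(F)cc2)[cH:6]1`

`Fc1ccc([N:8]=[N+:1]=[N-:9])cc1.CC[C:5]#[CH:6]>>CC[c:5]1[n:9][n:1][n:8](-c2ccc(F)cc2)[cH:6]1`

One class holds both reactions shown: taken from left to right as drawn, either one is a 1,3-dipolar cycloaddition of an azide to an alkyne.

The single change between the two structures is the group on C5: a hydroxymethyl group in the hydroxymethyl member, an ethyl group in the ethyl member. The left-hand side of each reaction holds two separate molecules. One is the same azide in both members, a chain of three nitrogens, N8, N1 and N9, with a fluorophenyl ring on N8, a formal positive charge on N1 and a formal negative charge on N9. The other is a terminal alkyne, with the triple bond C6-C5, a hydrogen on C6 and the varied group on C5. The right-hand side of each reaction holds one molecule, a triazole: a five-membered ring of N8, N1, N9, C5 and C6. In both members this ring has two bonds that the left-hand side lacks, N8-C6 and N9-C5. The triple bond C6-C5 is gone, as are the two formal charges. The varied group stands on C5 on each side, as the substituent of an alkyne carbon on the left and of a ring carbon on the right. C5 is an atom of the new bond N9-C5, and it is the neighbour of C6, the carbon of the new bond N8-C6.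

For both members the reaction energy is taken between the separate, relaxed molecules of the two sides, right-hand side less left-hand side; lower means more negative or less positive, and a lower member is named only where the two differ by more than 1.0 kcal/mol; what is compared throughout is the electronic reaction energy in the gas phase; structures are not part of the comparison: reactants and products are those optimised at B3LYP-D3(BJ)/def2-SVP for both levels. The hydroxymethyl member has a reaction energy of -73.4 kcal/mol at B3LYP-D3(BJ)/def2-SVP, the ethyl member one of -71.0 kcal/mol: the hydroxymethyl member is lower in reaction energy by 2.4 kcal/mol. For the reaction energy at ωB97M-V/def2-TZVP the calculation returns -73.6 kcal/mol for the hydroxymethyl member and -71.6 kcal/mol for the ethyl member; the hydroxymethyl member's reaction energy is the lower of the two, by 2.0 kcal/mol. The difference, the ethyl member's reaction energy less the hydroxymethyl member's, is itself a reaction energy: that of a formal exchange, the ethyl member's reaction run forwards and the hydroxymethyl member's run backwards. From B3LYP-D3(BJ)/def2-SVP to ωB97M-V/def2-TZVP, -0.2 kcal/mol is the shift of the hydroxymethyl member's reaction energy and -0.6 kcal/mol that of the ethyl member's; with its sign, the difference is +2.4 kcal/mol before and +2.0 kcal/mol after the change, 0.4 kcal/mol apart. For 420 pairs from 327 reactions of the class, 0.4 kcal/mol is the median size of a difference's change, 0.6 kcal/mol that of a reaction energy's shift; in eight pairs out of ten the change is 0.8 kcal/mol or less; of 264 pairs with a lower member at B3LYP-D3(BJ)/def2-SVP, that member is still the lower at ωB97M-V/def2-TZVP in 237, the other one in none, and the call is too close in 27; this pair is part of that count. For one more pair from the class, take the difference as it stands at B3LYP-D3(BJ)/def2-SVP and use that value at ωB97M-V/def2-TZVP: eight pairs out of ten stay within 0.8 kcal/mol; the ranking is kept in 237 of 264 ranked pairs; single reaction energies are shifted more, but less than twice as much: 0.6 kcal/mol against 0.4 kcal/mol in the median; the counts compare one setting with the other and give no verdict on either level. For this pair the rule is off by 0.4 kcal/mol, a miss within the 0.8 kcal/mol that covers eight pairs in ten; the ranking is the same both times: the hydroxymethyl member lies lower at B3LYP-D3(BJ)/def2-SVP and at ωB97M-V/def2-TZVP.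

How often such an estimate holds was counted on some computed cases of the class; for further cases it may hold less often.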